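What do the structures of this step show, and what becomes of its barrier?

Start with the drawing, `C[S@:8](=[O:7])[CH2:4]/[CH:9]=[CH:3]/C1CCC1>>C[S:8][O:7][C@@H:3](C1CCC1)[CH:9]=[CH2:4]`, and the groups on its reacting atoms. As drawn, from left to right, this step is a [2,3]-sigmatropic rearrangement of an allylic sulfoxide or selenoxide (the Mislow-Evans type).

In the reactant, S8 carries a methyl group, the oxygen O7 and the methylene carbon C4. C4 is bonded to the alkene carbon C9, and C9 is joined by a double bond, drawn trans, to C3. C3 carries one hydrogen and a cyclobutyl ring of four carbons. The sulfur is the one stereocentre drawn in this molecule. The new bond is C3-O7, and C4-S8 breaks. C3-C9 drops to a single bond, C9-C4 rises to a double bond, and S8-O7 drops to a single bond. In the product, C3 bears O7, the cyclobutyl ring, a hydrogen and a vinyl group made of C9 and C4, and C3 is the stereocentre drawn in this molecule. O7 links C3 to S8, and S8 holds the methyl group. At the saddle point the reacting atoms C3, C9, C4, S8 and O7 form a ring of five atoms.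

Barriers are told in electronic energy, at B3LYP-D3(BJ)/def2-SVP; every barrier is taken from the reactant at its lowest located minimum; the structures are the gas-phase ones throughout, and a solvent model is laid on them in single-point calculations. This step's barrier is 12.6 kcal/mol in the gas phase and 15.3 kcal/mol in a conductor-like polarizable continuum model of acetonitrile; that makes a shift of +2.7 kcal/mol. Taking the 157 counted steps of the class together, the same change of medium shifts the barrier by +2.8 kcal/mol in the median, and by +1.9 kcal/mol to +3.4 kcal/mol in eight of ten; this step belongs to those counted and lies within that span. Should a further step of the class come up, the estimate of the barrier in the conductor-like model of acetonitrile is the value in the gas phase plus 2.8 kcal/mol; the margin that goes with the estimate is 0.9 kcal/mol, the span's greatest distance from the median; the margin is on the shift alone, not on how true the continuum model is. With this step's own numbers the rule reads 12.6 kcal/mol plus 2.8 kcal/mol, or 15.4 kcal/mol, beside 15.3 kcal/mol computed in the conductor-like model of acetonitrile; the gap, 0.1 kcal/mol, lies inside the margin; the barrier in the gas phase, left as it is, lies 2.7 kcal/mol from the value computed in the conductor-like model of acetonitrile. On the same geometries the more reliable ωB97M-V/def2-TZVP gives this step a gas-phase barrier of 25.0 kcal/mol.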